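`C/[C:4](=[CH:2]/[C:7](c1ccccn1)=[O:6])[O:9][SiH:3](C)C`

O6-Si3 to make, O9-Si3 to break, and the whole reaction as drawn: `C/[C:4](=[CH:2]/[C:7](c1ccccn1)=[O:6])[O:9][SiH:3](C)C>>C[C:4](/[CH:2]=[C:7](/c1ccccn1)[O:6][SiH:3](C)C)=[O:9]`. The step drawn here, read from left to right, is a 1,5-shift of a silyl group between the two oxygens of a silyl enol ether of a 1,3-dicarbonyl compound. Reactant and product are isomers, and each is a silyl enol ether. In the reactant a backbone of three carbons runs C4, C2, C7, with an oxygen on each end carbon: O9 on C4 and O6 on C7. C4 carries a methyl group, and C4 and C2 share the carbon-carbon double bond of the enol ether. C2 carries one hydrogen and links to C7. C7 is a ketone carbon: O6 is double-bonded to it, and its other substituent is a pyridine ring, attached through the ring carbon next to the ring nitrogen. That ring is six-membered, and none of the bonds that change touches it. Si3 is bonded to O9 and also bears one hydrogen and two methyl groups, all three of which stay on it through the step. O6 starts as a bare carbonyl oxygen. Si3 has to pass from O9 to O6, and three carbons, C4, C2 and C7, lie between those two oxygens. Along the backbone, C7-C2 rises to a double bond and C4-O9 rises to a double bond, while O6-C7 drops to a single bond and C2-C4 drops to a single bond. New in the product are the silyl ether link at O6, on a C7 that keeps its pyridine ring, the enol double bond between C7 and C2, and a methyl ketone at C4, with O9 as its carbonyl oxygen. Barriers from the reactant at its lowest located minimum, in electronic energy, in the gas phase, on geometries optimised at B3LYP-D3(BJ)/def2-SVP. At B3LYP/def2-SVP this step's barrier is 7.0 kcal/mol, at B3LYP-D3(BJ)/def2-SVP 6.9 kcal/mol: a move by -0.1 kcal/mol. In its class, 96 steps computed alike, the same change comes to -0.3 kcal/mol in the median and to between -0.8 kcal/mol and +0.4 kcal/mol in eight of ten: this step lies inside that span. Between B3LYP/def2-SVP and B3LYP-D3(BJ)/def2-SVP the class's median move is small, -0.3 kcal/mol: on a next step of this class computed alike it is the allowance that counts: 0.7 kcal/mol around the barrier at B3LYP/def2-SVP with the median added, as in eight of ten or more of these steps. For this step the sum is 6.7 kcal/mol and the barrier at B3LYP-D3(BJ)/def2-SVP 6.9 kcal/mol: 0.2 kcal/mol apart, within the allowance; with nothing added the two barriers lie 0.1 kcal/mol apart; this step is itself among the 96 steps counted.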